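`C=[C:8](C)[CH:1](C(C)(C)C)[CH2:3][NH2:2]`

Read the drawing with me: a tert-butyl group and an isopropenyl group sit on C1, and an amino group sits on the neighbouring C3. You are looking at this step: `C=[C:8](C)[CH:1](C(C)(C)C)[CH2:3][NH2:2]>>C=[C:8](C)[NH2:2].CC(C)(C)[CH:1]=[CH2:3]`. The steps classed with this one are steps that start from one molecule, taken from two public data sets and computed anew; they share one pattern of bonds with it: a carbon-nitrogen bond forms, a carbon-carbon bond breaks, a carbon-nitrogen bond breaks and a carbon-carbon single bond becomes a double bond. For the class it counts which bonds change and which of them share an atom, nothing else in the molecule; no member has more than 10 non-hydrogen atoms.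

What is the reactant, atom by atom? It is one open-chain amine. C1 carries a single hydrogen beside its tert-butyl group, and its two other neighbours are C8 and C3. C8 is the central carbon of the isopropenyl group, with a methyl group on it and a double bond to a methylene end. C3 is a methylene carbon, and the nitrogen N2 on it carries two hydrogens.

Which atoms does the step touch? Four of them: C1, C3, C8 and N2. Start with the nitrogen. The bond C8-N2 forms, and C3-N2 breaks. Now turn to the carbons: C1-C8 breaks, and C1-C3, drawn single in the reactant, rises to a double bond. At the saddle point these reacting atoms form a ring of four atoms, running C1, C3, N2, C8 and back to C1.

What comes out? Two molecules. One has its new bond between C8 and N2, with the amino group now on the carbon bearing the methyl group and the methylene end. The other has its new double bond between C1 and C3, with C1 bearing the tert-butyl group and one hydrogen, and C3 bearing two hydrogens.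

Electronic energies in the gas phase, barriers from the minimum at the reactant end of the path; both levels on geometries from B3LYP-D3(BJ)/def2-SVP. The barrier of this step: 69.6 kcal/mol at B3LYP/def2-SVP; 69.7 kcal/mol at B3LYP-D3(BJ)/def2-SVP; the move, +0.1 kcal/mol. The 419 steps of its class computed alike show -0.5 kcal/mol in the median for that change, eight of ten between -1.5 kcal/mol and +0.1 kcal/mol: this step lies at the upper edge of that span. The class's median move is small, -0.5 kcal/mol, so it is the allowance that counts; for a next step of this class computed alike, add the class's median to its barrier at B3LYP/def2-SVP and allow 1.0 kcal/mol either way for the barrier at B3LYP-D3(BJ)/def2-SVP: eight of ten or more of the counted steps lay inside. Taken as it is, this step's barrier at B3LYP/def2-SVP misses the one at B3LYP-D3(BJ)/def2-SVP by 0.1 kcal/mol; the class's median added gives a sum of 69.1 kcal/mol, 0.6 kcal/mol away: within the allowance; on this step the median added makes the miss larger, not smaller. This step belongs to the 419 steps counted.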